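The question is what happens to the bonds in the step `C/C=[C:8](N)\[C:3]([OH:7])=[C:2](/N)O>>[H]/[O+:7]=[C-:3]\[C:2](N)(O)/[C:8](N)=C\C`, and what barrier that step carries. One bond has to be made and one broken: C2-C8 forms and C3-C8 breaks. This step is classed by the bonds that change in it: a carbon-carbon bond forms, a carbon-carbon bond breaks, a carbon-oxygen single bond becomes a double bond and a carbon-carbon double bond becomes a single bond; the other members are steps that start from one molecule, taken from a public data set and computed anew, that share this pattern. In the steps of one class the same bonds change and the same ones share an atom; the members have at most 10 non-hydrogen atoms. The reactant is an open chain. C3 bears the hydroxyl group of O7 and is doubly bonded to C2, which carries an amino group and a hydroxyl group. C3 is also singly bonded to C8, which carries an amino group and is doubly bonded to a carbon bearing one hydrogen and a methyl group. The two carbon-carbon double bonds thus flank the C3-C8 bond. In the step, C8 shifts from C3 to its neighbour C2. In the same step, C3-O7 rises to a double bond and C3-C2 drops to a single bond. At the saddle point, C2, C3 and C8 form a three-membered ring, and O7 lies outside it. In the product, C2 has four single bonds, to C3, C8, an amino group and a hydroxyl group. C3 has two neighbours, C2 and O7, and a formal negative charge, while O7 bears a hydrogen and a formal positive charge. On geometries from B3LYP-D3(BJ)/def2-SVP throughout: electronic energies in the gas phase, with barriers from the minimum at the reactant end of the path. The barrier of this step: 68.1 kcal/mol at B3LYP-D3(BJ)/def2-SVP; 66.2 kcal/mol at ωB97M-V/def2-TZVP; the move, -1.9 kcal/mol. Its class, 73 steps computed alike, has a median of -2.7 kcal/mol for that change, with eight of ten from -4.4 kcal/mol to -0.3 kcal/mol: this step lies inside that span. For a next step of this class computed alike, add the class's median to its barrier at B3LYP-D3(BJ)/def2-SVP and allow 2.4 kcal/mol either way for the barrier at ωB97M-V/def2-TZVP: the sum lay that near in eight of ten or more of the steps counted. This step's own barriers, 68.1 kcal/mol at B3LYP-D3(BJ)/def2-SVP and 66.2 kcal/mol at ωB97M-V/def2-TZVP, differ by 1.9 kcal/mol; once the median is added the distance is 0.8 kcal/mol (the sum: 65.4 kcal/mol): within the allowance. This step belongs to the 73 steps counted.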